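The bonds to be made in `[CH2:1]=[N+:3]=[N-:7].CS(=O)(=O)/[N:8]=[CH:9]/C>>CS(=O)(=O)[N:8]1[N:7]=[N:3][CH2:1][C@@H:9]1C` are C1-C9 and N7-N8. As drawn, from left to right, this step is a 1,3-dipolar cycloaddition of a diazo compound to an imine. No bond is lost outright as drawn. C1-N3 and C9-N8 are double bonds in the reactants, and each drops to a single bond. N3-N7 is drawn as a double bond on both sides of the arrow. The diazo compound, diazomethane, is a chain of three heavy atoms: C1 carries two hydrogens, N3 in the middle bears a positive formal charge, and N7 at the end bears a negative one. In the imine, C9 carries one hydrogen and a methyl group, and N8 carries a methanesulfonyl group through a nitrogen-sulfur bond. The methyl group on C9 and the sulfonyl group on N8 are drawn trans across C9-N8. The pairing joins carbon to carbon and nitrogen to nitrogen: the end carbon C1 of the diazo compound meets the imine carbon C9, and the end nitrogen N7 meets the imine nitrogen N8. N3 gains no new partner. The sulfur, its two oxygens and its methyl group stay outside the bonds that change. At the saddle point the reacting atoms C1, N3, N7, N8 and C9 form a ring of five atoms. The product holds a new ring of three nitrogens and two carbons, five members in all, in which C1 is a methylene group between N3 and C9, N8 bears the sulfonyl group, and C9 bears a hydrogen and a methyl group and is a stereocentre, drawn in one configuration. N3 and N7 are now formally neutral. Barriers from the separated molecules, in electronic energy, in the gas phase, on geometries optimised at B3LYP-D3(BJ)/def2-SVP. Between B3LYP-D3(BJ)/def2-SVP and B3LYP-D3(BJ)/def2-TZVP this step's barrier moves by +3.2 kcal/mol: from 4.7 kcal/mol to 7.9 kcal/mol. The 54 steps of its class computed alike show +3.3 kcal/mol in the median for that change, eight of ten between +2.3 kcal/mol and +4.9 kcal/mol: this step lies inside that span. The barrier at B3LYP-D3(BJ)/def2-SVP with the class's median added came within 1.6 kcal/mol of the barrier at B3LYP-D3(BJ)/def2-TZVP in eight of ten or more of these steps: allow for as much on a next step of the class. For this step the sum is 8.0 kcal/mol and the barrier at B3LYP-D3(BJ)/def2-TZVP 7.9 kcal/mol: 0.1 kcal/mol apart, within the allowance; taken as it is, the barrier at B3LYP-D3(BJ)/def2-SVP misses that at B3LYP-D3(BJ)/def2-TZVP by 3.2 kcal/mol; this step is itself among the 54 steps counted.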